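Read off the drawing, the groups on the reacting atoms are these. In `CC(C)/[CH:3]=[S+:7]/[O-:2]`, C3 carries an isopropyl group and one hydrogen and is double-bonded to S7, and S7 carries O2. The isopropyl group stands trans to O2 across that double bond. S7 is drawn with a formal positive charge and O2 with a formal negative charge, which gives a chain of three atoms, C3, S7 and O2, with both charges on its sulfur and oxygen. The other reactant, `C[C:8]#[C:9]C(F)(F)F`, is a chain of four carbons around the triple bond between C8 and C9. C8 carries a methyl group and C9 carries a trifluoromethyl group, and neither end of the triple bond bears hydrogen.

The reaction as drawn is `CC(C)/[CH:3]=[S+:7]/[O-:2].C[C:8]#[C:9]C(F)(F)F>>CC(C)[C@@H:3]1[S:7][O:2][C:8](C)=[C:9]1C(F)(F)F`. Two bonds form in this step: C3-C9, between the isopropyl-bearing carbon and the trifluoromethyl-bearing carbon, and O2-C8, between the oxygen and the methyl-bearing carbon. In the same step C3-S7 drops to a single bond and C9-C8 drops to a double bond. S7-O2 is drawn as a single bond on both sides.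

The product is `C[C:8]1=[C:9](C(F)(F)F)[C@H:3](C(C)C)[S:7][O:2]1`, a five-membered ring with one sulfur, one oxygen and three carbons, running C3, S7, O2, C8, C9 and back to C3. Its drawing shows formal charges on no atom. The isopropyl group stays on C3, which now also holds its hydrogen, S7 and C9, and is drawn as a stereocentre of one configuration. The methyl group stays on C8, which is bonded to O2 in the ring. The trifluoromethyl group stays on C9, which is bonded to C3. The ring's one carbon-carbon double bond joins these two substituted carbons.

As drawn, this reaction is a 1,3-dipolar cycloaddition of a sulfine (a thiocarbonyl oxide) to an alkyne; a card of that class is counted over 39 such reactions that we have computed ourselves, each with a path that joins its two ends; all of them pair a thiocarbonyl S-oxide with an internal alkyne, and vary in the group trans to the oxygen on the thiocarbonyl S-oxide's hydrogen-bearing carbon and in the group on the triple bond across from the methyl group. Energies are electronic energies at ωB97M-V/def2-TZVP//B3LYP-D3(BJ)/def2-SVP in the gas phase; a barrier counts from the separated molecules. On the card the middle eight tenths of the barriers run from 17.9 kcal/mol to 24.1 kcal/mol, around a median of 21.2 kcal/mol. With each member left out in turn, the median of the others misses its barrier by 2.0 kcal/mol on the mean and comes within two kcal/mol for 49% of them. For this reaction the estimate, the median of the other members, is 21.3 kcal/mol. Calculated, the barrier is 16.4 kcal/mol. Among the card's barriers this one lies under the lower end of the span that holds eight of ten. The estimate missed by 4.9 kcal/mol, too high; that is larger than the card's mean error of 2.0 kcal/mol. At the saddle point, C3-C9 measures 2.16 Å to 2.31 Å in eight of ten of the card's reactions, 2.28 Å by the card's estimate and 2.29 Å in the calculation; O2-C8 measures 2.09 Å to 2.28 Å in eight of ten of the card's reactions, 2.20 Å by the card's estimate and 2.12 Å in the calculation. Judged by how far the bond changes have come, the transition state is early.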